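How high is the barrier for this step, and what does its transition state look like?

Let us begin with what the forecaster had in front of it. It saw the structures, the bonds that change, the level of theory and the medium, and it saw no number of the calculation. The reaction as drawn is `[O-:7][NH+:6]=[CH2:4].C[C:8](=O)[C:1](N)=O>>C[C:8](=O)[O:7][NH:6][CH2:4][C:1](N)=O`. Read the two sides atom by atom. Partner A is `[CH2:4]=[NH+:6][O-:7]`, which bears C4, N6 and O7, and partner B is `C[C:8](=O)[C:1](N)=O`, which bears C1 and C8.

In partner B, C1 and C8 are bonded to each other. C8 carries a methyl group and a carbonyl oxygen, and C1 carries an amide nitrogen and a carbonyl oxygen of its own. In the product, C1 is bonded to C4, and C8 is bonded to O7. Two bonds form and one breaks: C4-C1 forms, C8-O7 forms and C8-C1 breaks. C4-N6, a double bond in partner A, drops to a single bond. Follow those bonds around and you have the ring of five atoms at the transition state: C4, C1, C8, O7 and N6.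

Now the reasoning from these structures. The forecaster reasoned that breaking a carbon-carbon bond in concert with two other changes should be costly. It thought that losing the conjugation of partner A would add to that cost. The forecaster pictured C8 bridging between C1 and O7 like a migrating group. It expected C8 to sit roughly midway with both partial bonds stretched. It expected the forming C8-O7 bond to be slightly the longer of the two. The forecaster concluded that this balanced bridging would make the transition state central.

Now we can turn to the calculation, starting with the saddle point itself. The optimised structure has a single imaginary frequency of 624i cm-1, and the path has a single stage.

Next come the energies. Unless something else is named, an energy here is an electronic energy at ωB97M-V/def2-TZVP on geometries from B3LYP-D3(BJ)/def2-SVP in the gas phase, and a barrier is counted from the separated molecules. A first figure to look at is a barrier in electronic energy above the separated molecules at B3LYP-D3(BJ)/def2-SVP in the gas phase that comes to 37.1 kcal/mol. To see where that energy sits, look at each partner at the saddle point: the 22.0 kcal/mol of electronic energy to distort partner A, the 49.8 kcal/mol of electronic energy to distort partner B and the electronic interaction energy of -34.7 kcal/mol between them add up to the barrier of 37.1 kcal/mol in electronic energy above the separated molecules at B3LYP-D3(BJ)/def2-SVP in the gas phase. The remaining barrier to name is a barrier in electronic energy above the separated molecules at ωB97M-V/def2-TZVP//B3LYP-D3(BJ)/def2-SVP in the gas phase that comes to 40.6 kcal/mol. The blind forecast of 38.0 kcal/mol for the barrier in electronic energy above the separated molecules at ωB97M-V/def2-TZVP//B3LYP-D3(BJ)/def2-SVP in the gas phase lies 2.6 kcal/mol under the calculated value.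

Let us go on to the bonds around C8. For the carbon-carbon bond that breaks, the path shows C8-C1 measuring 1.55 Å at the reactant end of the path and then C8-C1 measuring 2.00 Å at the transition state. The forecast of 1.98 Å for C8-C1 is 0.02 Å shorter than the calculated value and counts as a hit. On the oxygen side, the optimised structure has C8-O7 measuring 1.57 Å, on the way to C8-O7 measuring 1.36 Å at the product end of the path. The blind forecast of 2.02 Å for C8-O7 at the transition state is 0.45 Å longer than the calculated value. The new carbon-carbon bond shows C4-C1 measuring 2.34 Å and then C4-C1 measuring 1.53 Å at the product end of the path.

Electrons are the next thing to follow. The bond orders are of Wiberg's kind, in the IAO basis and the charges are IAO charges, at B3LYP-D3(BJ)/def2-SVP. Between the two partners, partner A has given up 0.19 e of charge at the transition state, and partner B has taken up 0.19 e of charge at the transition state. The orbitals belong beside that: partner A has the HOMO of partner A at -6.3 eV at B3LYP-D3(BJ)/def2-SVP, and partner B has the LUMO of partner B at -1.9 eV at B3LYP-D3(BJ)/def2-SVP. The gap from the HOMO of partner A to the LUMO of partner B at B3LYP-D3(BJ)/def2-SVP, 4.5 eV, is smaller than the gap from the HOMO of partner B to the LUMO of partner A at B3LYP-D3(BJ)/def2-SVP, 5.9 eV. At the atoms of the new bond, the charges run from -0.25 e on C4 at the reactant end of the path to -0.13 e on C4 at the transition state. The other end of that bond goes from 0.39 e on C1 at the reactant end of the path to 0.29 e on C1 at the transition state.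

How far has each bond come at the saddle point? The two bonds inside partner A show a bond order of 1.45 for C4-N6 and a bond order of 1.06 for N6-O7. Of the bonds that form, C4-C1 stands at 28% of its change in bond order, and C8-O7 stands at 64% of its change in bond order. For the bond that breaks, C8-C1 stands at 50% of its change in bond order. The three forming and breaking bonds have made 47% of their change in bond order on average. At the transition state, C4-C1 is less advanced than C8-O7. Along the path C8-O7 changes before C4-C1. The calculation assigns a synchronicity of 0.79 at the transition state. The blind forecast that the transition state would be central holds: the transition state is central.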